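Start with what sits on the reacting atoms in `COC(=O)[C:1](C#N)=[N+:4]=[N-:3].CO[C:2]#[CH:7]>>COC(=O)[C@:1]1(C#N)[N:4]=[N:3][CH:7]=[C:2]1OC`. The step drawn here, read from left to right, is a 1,3-dipolar cycloaddition of a diazo compound to an alkyne. C1, the diazo carbon of `COC(=O)[C:1](C#N)=[N+:4]=[N-:3]`, carries a methyl ester group and a cyano group, and it has no hydrogen. It is double-bonded to N4, which bears the formal positive charge, and N4 is double-bonded to the end nitrogen N3, which bears the formal negative charge. The other molecule, `[CH:7]#[C:2]OC`, is an alkyne with two different ends: C2 carries a methoxy group through its oxygen, and C7 carries one hydrogen. Two bonds form: C1-C2 joins the diazo carbon to the methoxy-bearing alkyne carbon, and N3-C7 joins the end nitrogen to the hydrogen-bearing one. C1-N4 drops to a single bond, and C2-C7, a triple bond in the alkyne, is a double bond in `COC(=O)[C@:1]1(C#N)[N:4]=[N:3][CH:7]=[C:2]1OC`. That product is a five-membered ring of C1, N4, N3, C7 and C2 with no formal charges. C1 now has four different groups on it, the ester, the cyano group, N4 and C2, and the product is drawn as one mirror-image form. Barriers are told in electronic energy, at B3LYP-D3(BJ)/def2-SVP; barriers are heights above the separated molecules; a solvent model enters by single points alone, on the geometries optimised in the gas phase. In a conductor-like polarizable continuum model of acetonitrile this step's barrier is 18.6 kcal/mol; in the SMD (solvation model based on density) continuum model of acetonitrile it is 17.7 kcal/mol: a change of -0.9 kcal/mol. Looking at all 520 counted steps of this class, eight of ten shifts lie from -1.3 kcal/mol to -0.2 kcal/mol, around a median of -0.8 kcal/mol; this step belongs to those counted and lies within that span. For a further step that belongs to this class, to get the barrier in the SMD model of acetonitrile, take 0.8 kcal/mol off the one in the conductor-like model of acetonitrile, the margin being 0.6 kcal/mol, the farthest that the span runs from its median; what the margin covers is the shift's spread among the counted steps, not a model's error; the margin of this class is larger than half of its median shift (0.6 kcal/mol against 0.8 kcal/mol): in eight of ten counted steps the barrier shifts the same way, by -1.3 kcal/mol at one end and -0.2 kcal/mol at the other. With this step's own numbers the rule reads 18.6 kcal/mol less 0.8 kcal/mol, or 17.8 kcal/mol, and the calculation in the SMD model of acetonitrile has 17.7 kcal/mol, a distance of 0.1 kcal/mol, inside the margin; had nothing been taken off, 0.9 kcal/mol would lie between the two.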